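In `c1coc([C:8]2=[CH:7][CH2:4][N:2]=[N:3][CH2:6]2)n1>>c1coc([C:8]([CH:7]=[CH2:4])=[CH2:6])n1.[N:3]#[N:2]` the bonds to be broken are C6-N3 and C4-N2, and the bonds that change their order are C6-C8, C7-C4, N2-N3 and C8-C7.

As drawn, from left to right, this step is a retro-Diels-Alder loss of dinitrogen from a 3,6-dihydropyridazine to a diene.

The reactant, `c1coc([C:8]2=[CH:7][CH2:4][N:2]=[N:3][CH2:6]2)n1`, is a six-membered ring of four carbons and two nitrogens. Going round it, one meets C8, C7, C4, N2, N3 and C6, and C6 is bonded back to C8. The ring holds two double bonds as drawn, C8-C7 and N2-N3. C4 and C6 are its two methylene carbons, each with two hydrogens, and each is bonded to one nitrogen: C4 to N2 and C6 to N3. The two nitrogens carry no substituent and no hydrogen.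

The one substituent of the ring stands on C8. It is an oxazole ring, attached through the carbon that lies between its oxygen and its nitrogen. C7, the other alkene carbon, carries one hydrogen. The two breaking bonds therefore have different surroundings as drawn: C6-N3 has its carbon bonded to C8, which bears the oxazole ring, and C4-N2 has its carbon bonded to C7, which bears the hydrogen.

C6-N3 breaks and C4-N2 breaks in the same step, so the six-membered ring opens at two places and the two nitrogens leave as one molecule. N2-N3 rises to a triple bond, and the molecule that departs is dinitrogen, `N#N`. On the carbon side, C6-C8 rises to a double bond, C7-C4 rises to a double bond, and C8-C7 drops to a single bond.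

The organic product is the diene `[CH2:4]=[CH:7][C:8](=[CH2:6])c1ncco1`. Its four-carbon chain runs C6, C8, C7, C4. C6 and C4 are its two methylene ends, and C8 and C7 are its inner carbons. The oxazole ring stays on C8, and the hydrogen stays on C7. Every hydrogen remains on its carbon as drawn. The oxazole ring stands on both sides of the reaction with the same atoms and the same bonds.

Counted from the minimum at the reactant end of the path, the energies are electronic, at B3LYP-D3(BJ)/def2-SVP in the gas phase; how far a bond has come is measured by the share made of its change in Wiberg bond order from end to end of the path.

9.4 kcal/mol is the barrier, -30.9 kcal/mol the reaction energy.

The saddle point has C6-N3 at 1.76 Å (bond order 0.64) and C4-N2 at 1.90 Å (bond order 0.54).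

At the saddle point the two breaking bonds have come 38% of their way on the mean; its class, 274 steps computed alike, has a median of 38%, with eight of ten from 35% to 41%: this step lies inside that span.

Halved at the median of their reaction energies, -31.5 kcal/mol, these steps show a median of 38% at the saddle points of the more downhill half and of 39% in the other half: within a point of each other: in this class the two halves do not part; this step is of the less downhill half.

Over 87 classes computed alike the classes' saddle points lie at a median of 27% in the most downhill third of the classes, by their median reaction energies (-107.9 kcal/mol to -31.5 kcal/mol), of 39% in the middle third and of 51% in the third at the uphill end (-9.5 kcal/mol to +39.7 kcal/mol); this step's class, at -31.5 kcal/mol, stands in the first third; for related steps textbooks know this direction, the more downhill the earlier the saddle point, as the Hammond postulate.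

Within 3 points of the median of this step's class: there lie eight of ten or more of its steps, and so much a next step of the class has to allow for. For steps of this kind the more reliable ωB97M-V/def2-TZVP puts the reaction energy about 5 kcal/mol lower than B3LYP-D3(BJ)/def2-SVP does, which would make it about -36 kcal/mol for this step. At ωB97M-V/def2-TZVP the median reaction energy for this step's class would be about -36 kcal/mol in place of -31.5 kcal/mol.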